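What can anyone know of this step before a single calculation has been done? The forecaster saw the drawn structures and the bonds that change, and it saw no number of the calculation. The drawing is where any honest estimate has to begin: `C[Si](C)(C)[C:7]1=[C:6](C(F)(F)F)[N:3](C)[C:5](=[O:1])[C:9]1=O>>C[Si](C)(C)[C:7](=[C:9]=O)/[C:6](C(F)(F)F)=[N:3]/C.[C-:5]#[O+:1]`.

The left side is a five-membered ring of N3, C5, C9, C7 and C6. N3 bears a methyl group, C5 carries the carbonyl oxygen O1, and C9 carries a second carbonyl oxygen. C7 bears a trimethylsilyl group, C6 bears a trifluoromethyl group, and a double bond joins C7 and C6. The right side holds two molecules, the open chain `C/[N:3]=[C:6](/[C:7](=[C:9]=O)[Si](C)(C)C)C(F)(F)F` and `[C-:5]#[O+:1]`, which contains C5 and O1. Which bonds have to go? C5 leaves the ring, so N3-C5 breaks and C5-C9 breaks. Reading the two sides against each other, N3-C6 rises to a double bond, C9-C7 rises to a double bond, C5-O1 rises to a triple bond, and C7-C6 drops to a single bond. The step drawn here, read from left to right, is a loss of carbon monoxide from a pyrrole-2,3-dione to an imidoylketene.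

The drawing gives atoms and connections. It gives neither a distance nor a height, and anything said about those is an estimate.

The forecaster reasoned that the two breaking bonds would be unequal. It reasoned that a single bond between two carbonyl carbons would be weak. It also reasoned that the amide bond N3-C5 would have partial double-bond character and would be stiffer. C5-C9 should be stretched well past bonding at the transition state, while N3-C5 should be only moderately elongated. The transition state should sit about midway along the path. The forecaster guessed a height for the barrier, reasoning that this loss of carbon monoxide should be a thermal process.

Each of those claims needs its own test. How long is the amide bond in the ring, and how long at the saddle point? The optimised path starts from N3-C5 measuring 1.39 Å at the reactant end of the path and arrives at N3-C5 measuring 2.03 Å at the transition state. The forecast of 1.75 Å for N3-C5 is 0.28 Å shorter than the calculated value.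

The same question goes to the bond between the two carbonyl carbons. Here the calculation has C5-C9 measuring 1.56 Å at the reactant end of the path and then C5-C9 measuring 2.19 Å at the transition state. The forecast of 2.15 Å for C5-C9 is 0.04 Å shorter than the calculated value and counts as a hit.

Distances alone leave open how much of each bond is still there, and that calls for a second measure. Charges are IAO charges and bond orders are Wiberg bond orders in the IAO basis, at B3LYP-D3(BJ)/def2-SVP. The saddle point carries a bond order of 0.35 for N3-C5 at the transition state and a bond order of 0.29 for C5-C9. What of the bonds that stay in place between the same atoms? The structure there has a bond order of 1.68 for N3-C6 and a bond order of 2.30 for C5-O1. The remaining pair, along the carbon chain, stands at a bond order of 1.48 for C9-C7 and a bond order of 1.17 for C7-C6.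

What happens to the charge on the atoms at the ends of the breaking bonds? The carbon that leaves shows a charge of 0.38 e on C5 at the reactant end of the path and then a charge of 0.19 e on C5 at the transition state. Its neighbour in the ring shows a charge of 0.32 e on C9 at the reactant end of the path and then a charge of 0.43 e on C9 at the transition state. The nitrogen shows a charge of -0.16 e on N3 at the reactant end of the path and then a charge of -0.21 e on N3 at the transition state.

Where, then, does the saddle point stand between the two ends? N3-C5 has covered 70% of the way to its product bond order, and C5-C9 has covered 67% of the way to its product bond order. The two breaking bonds have made 69% of their change in bond order on average. The blind forecast that the transition state would be central does not hold: the transition state is late. Along the path the bonds change in one stage.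

That leaves the question of cost, and a cost needs a stated convention. Unless something else is named, an energy here is an electronic energy at ωB97M-V/def2-TZVP on geometries from B3LYP-D3(BJ)/def2-SVP in the gas phase, and a barrier is counted from the reactant at its lowest located minimum. For the overall change the calculation arrives at a reaction energy of 21.5 kcal/mol in electronic energy between the separate, relaxed molecules of the two sides at ωB97M-V/def2-TZVP//B3LYP-D3(BJ)/def2-SVP in the gas phase. How high is the pass on the way there? The climb comes out as a 43.9 kcal/mol barrier in electronic energy above the reactant at its lowest located minimum at ωB97M-V/def2-TZVP//B3LYP-D3(BJ)/def2-SVP in the gas phase. The blind forecast of 33.0 kcal/mol for the barrier in electronic energy above the reactant at its lowest located minimum at ωB97M-V/def2-TZVP//B3LYP-D3(BJ)/def2-SVP in the gas phase lies 10.9 kcal/mol under the calculated value.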